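`C[CH2:5][C:7](C)(O)[C:4](C)(C)[NH:8]N`

The bonds to make and break run between C5, N8, C7 and C4, the labelled atoms of this reaction: `C[CH2:5][C:7](C)(O)[C:4](C)(C)[NH:8]N>>C[C:7](O)=[C:4](C)C.C[CH2:5][NH:8]N`. What changes in this step is this: a carbon-nitrogen bond forms, a carbon-carbon bond breaks, a carbon-nitrogen bond breaks and a carbon-carbon single bond becomes a double bond; the class of this step holds steps that start from one molecule, taken from two public data sets and computed anew, that share one pattern of such changes with it. Membership goes by the changing bonds and by which of them share an atom, not by what else the molecule bears; the largest member has 10 non-hydrogen atoms.

The reactant `C[CH2:5][C:7](C)(O)[C:4](C)(C)[NH:8]N` is one open-chain molecule, a tertiary alcohol and a hydrazine in the same skeleton. C7 carries the hydroxyl group, a methyl group and an ethyl group, whose methylene carbon is C5; its fourth bond goes to C4. C4 carries two methyl groups, and its other two neighbours are C7 and N8. N8 is the inner nitrogen of the hydrazine unit: it bears one hydrogen and the terminal amino nitrogen, and it is tied to C4. In the reactant, C5 and N8 are joined through C7 and C4 alone.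

The new bond C5-N8 joins the methylene carbon to that inner nitrogen. C7-C5 breaks, which takes the ethyl group off C7, and C4-N8 breaks, which takes the hydrazine unit off C4. C7-C4 rises to a double bond. In the calculation, C5, C7, C4 and N8 are the members of a ring of four atoms at the saddle point.

One molecule gives two: the enol `C[C:4](C)=[C:7](C)O`, new in which is the double bond C7-C4, with the hydroxyl group and a methyl group on C7 and two methyl groups on C4; and ethylhydrazine `C[CH2:5][NH:8]N`, in which N8 now bears the ethyl group through C5 in place of the tertiary carbon.

Measured from the minimum at the reactant end of the path, the two barriers share one level, B3LYP-D3(BJ)/def2-SVP, which also gave geometries and harmonic frequencies; the gas counts as ideal, 1 atm, 298.15 K; in this class one molecule passes through the saddle point. To reach a free energy of activation the electronic barrier is corrected for zero-point energy, for thermal enthalpy and, through minus the temperature times its change, for entropy. In electronic energy the barrier is 96.8 kcal/mol, in free energy 92.6 kcal/mol: this step's correction comes to -4.2 kcal/mol. -0.7 kcal/mol is the entropy term by itself: translation and nearly all rotation of the single molecule carry through to the saddle point unchanged. Counted over 387 of the class's steps, the correction has a median of -1.9 kcal/mol; the middle four fifths reach from -3.4 kcal/mol to -0.8 kcal/mol; the step told here lies under that range. With only the electronic barrier of a further step in hand: take off 1.9 kcal/mol, keep 1.5 kcal/mol as margin; at least four of five counted steps lay inside. Here: 94.9 kcal/mol with the median correction, 92.6 kcal/mol by the calculation: 2.3 kcal/mol apart, outside the margin.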